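Let us begin with what the forecaster could see, and what not. On view were the drawn structures, the list of bonds that change, and the method and medium that would be used. Every number of the calculation was hidden. You are now in the same position, so look at the reaction yourself: `C[C@H](CN[CH:9]=O)[OH:4]>>C[C@@H]1CN[C:9](=O)[O:4]1.[H][H]`.

What do the drawings tell you? The reactant `C[C@@H]([OH:4])CN[CH:9]=O` carries a hydroxyl group on one side of the chain and a formamide group on the other. O4-C9 forms, and a five-membered ring closes with it. O4-H4 breaks and C9-H9 breaks. H4-H9 forms, which gives a hydrogen molecule beside the ring compound `C[C@@H]1CN[C:9](=O)[O:4]1`. The four reacting atoms O4, H4, H9 and C9 make up a ring of four atoms at the transition state.

How did the forecaster go on from there? The forecaster reasoned that a four-centre loss of hydrogen should be costly. In the forecaster's view the two hydrogens would have to come close while their old bonds still held. It reasoned that the overlap for handing a hydride-like H9 to a proton-like H4 would be poor. The forecaster thought that donation from the amide nitrogen would make C9 a weaker target for O4, but it thought that the same donation would make H9 more hydridic and should help H4-H9. The forecaster judged that the bonds lost and the bonds made would about balance. From that balance it expected a transition state that would be central. It expected H4-H9 to be a good part made there, and it expected O4-H4 to be stretched but still present.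

Now set the still pictures side by side. The calculation gives O4-H4 measuring 0.99 Å in the reactant as the data set optimised it and C9-H9 measuring 1.11 Å. At the saddle point it gives lengths of 0.96 Å for H4-H9 and 1.90 Å for O4-C9 and 1.66 Å for C9-H9 and 1.31 Å for O4-H4 at the transition state. On the product side it finds H4-H9 measuring 0.75 Å in the products as the data set optimised them together and O4-C9 measuring 1.38 Å. The vibrational analysis of the saddle point gives a single imaginary frequency of 1505i cm-1.

How far has each bond changed? A word on the measure is needed beforehand: charges are IAO charges and bond orders are Wiberg bond orders in the IAO basis, at B3LYP-D3(BJ)/def2-SVP on the data set's geometries. For the two forming bonds, H4-H9 stands at 45% of its change in bond order at the transition state, and O4-C9 stands at 41% of its change in bond order. For the two breaking bonds, C9-H9 stands at 68% of its change in bond order, and O4-H4 stands at 56% of its change in bond order. Over the whole set, the four forming and breaking bonds have made 53% of their change in bond order on average.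

Where does the charge sit? For the formyl hydrogen the calculation gives 0.10 e on H9 in the reactant as the data set optimised it and then -0.15 e on H9 at the transition state. For the hydroxyl hydrogen it gives 0.33 e on H4 in the reactant as the data set optimised it and then 0.22 e on H4 at the transition state.

How high is the saddle point? The convention comes ahead of any energy: barriers are counted from the reactant as the data set optimised it; unless something else is named they are given in electronic energy, in the gas phase, at B97-D3/def2-mSVP. The energies at B97-D3/def2-mSVP are those of the data set of Grambow, Pattanaik and Green; the set checked that the motion of the imaginary mode fits the bonds that change and reports no path followed down from the saddle point; bond orders, charges and any energy named at B3LYP-D3(BJ)/def2-SVP are ours, on the data set's geometries. With that said, the calculation gives a barrier of 75.7 kcal/mol in electronic energy at B97-D3/def2-mSVP in the gas phase (above the reactant as the data set optimised it). Between the two sides it gives a reaction energy of 5.0 kcal/mol in electronic energy at B97-D3/def2-mSVP in the gas phase (between the two sides as the data set optimised them). At this level the calculation puts the reaction somewhat uphill of the near balance that was forecast. For the way back it gives a reverse barrier of 70.7 kcal/mol in electronic energy at B97-D3/def2-mSVP in the gas phase (above the products as the data set optimised them together, as one complex). Our own energy on the same geometries gives a barrier of 84.4 kcal/mol in electronic energy at B3LYP-D3(BJ)/def2-SVP//B97-D3/def2-mSVP in the gas phase (above the reactant as the data set optimised it).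

Now you can go through the verdicts, item by item. On the barrier: the blind forecast of 78.0 kcal/mol for the barrier in electronic energy at B97-D3/def2-mSVP in the gas phase (above the reactant as the data set optimised it) came out 2.3 kcal/mol too high. On the place of the saddle point between the two sides: the blind forecast that the transition state would be central holds: this is a central transition state. On the new bond between the two hydrogens: the blind forecast of 0.98 Å for H4-H9 at the transition state came out 0.02 Å too long, which counts as a hit. On the hydroxyl bond: the forecast of 1.35 Å for O4-H4 came out 0.04 Å too long, which counts as a hit.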